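I start at the reactant end of the path, with the two molecules as drawn: `C[C:1]#[N+:6][CH2-:9].C[C:3](C)=[CH:8]C(F)F>>C[C:1]1=[N:6][CH2:9][C@H:8](C(F)F)[C:3]1(C)C`. As drawn, from left to right, this step is a 1,3-dipolar cycloaddition of a nitrile ylide to an alkene. I take the left partner alone, `C[C:1]#[N+:6][CH2-:9]`. C1 carries a methyl group and a triple bond to N6. N6 bears the formal plus charge. C9 is a methylene end with the formal minus charge, bonded to N6. Good, that is one partner fixed. Now the right partner, `C[C:3](C)=[CH:8]C(F)F`. C3 carries two methyl groups. C8 carries one hydrogen and the difluoromethyl group. C3 and C8 share the double bond. I write down the product next, `C[C:1]1=[N:6][CH2:9][C@H:8](C(F)F)[C:3]1(C)C`. It holds a five-membered ring. I check the new connections by label. C1 is now joined to C3. C9 is now joined to C8. So two bonds form, C1-C3 and C9-C8. C3-C8 drops to a single bond, and C1-N6 drops from a triple to a double bond. C3 now has four carbon neighbours. C8 is a stereocentre in the product, as drawn. N6 carries no formal charge in the product, and neither does C9. The methyl groups and the difluoromethyl group stay where they are, on C1, C3 and C8. That settles the bookkeeping. What remains is the path itself, and for that I fix my terms.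

Here the level is B3LYP-D3(BJ)/def2-SVP in the gas phase, energies are told in electronic energy and a barrier is measured from the complex of the two partners, save where something else is named. Bond orders are Wiberg bond orders in the IAO basis and charges are IAO charges. The atoms to watch are C1 with C3, and C9 with C8. 2% into the stretch of the path in which the bonds change, the electronic energy at B3LYP-D3(BJ)/def2-SVP in the gas phase stands at 6.3 kcal/mol above the complex of the two partners; C1-C3 is 2.72 Å long (bond order 0.06), C9-C8 is 2.97 Å long (0.04).

Where does the transition state lie? 37% of the stretch of the path in which the bonds change lies before the transition state. The two forming bonds have made 22% of their change in bond order at the transition state, on average: by that measure (under 40% early, over 60% late) it is early; where it lies on the way, in per cent of the stretch, is another measure. How high is the transition state? The calculation arrives at a barrier that comes to 9.9 kcal/mol above the complex of the two partners, in electronic energy at B3LYP-D3(BJ)/def2-SVP in the gas phase. Beside that stands a barrier that comes to 11.4 kcal/mol above the complex of the two partners, in electronic energy at ωB97M-V/def2-TZVP//B3LYP-D3(BJ)/def2-SVP in the gas phase.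

Now the two new bonds, one against the other. Which of them has come further at the transition state? C1-C3 and C9-C8 are about equally far along at the transition state. Do C1-C3 and C9-C8 change together, or one after the other? Along the path C1-C3 and C9-C8 change together. Along the path the bonds change in one stage. When does each one reach the midpoint of its change? C1-C3 has made half of its change by 55% of the stretch of the path in which the bonds change, and C9-C8 has made half of its change by 56% of that stretch.

I turn to C1-C3 and C9-C8 once more. 99% into the stretch of the path in which the bonds change, the electronic energy at B3LYP-D3(BJ)/def2-SVP in the gas phase stands at 47.2 kcal/mol below the complex of the two partners; C1-C3 is 1.71 Å long (bond order 0.90), C9-C8 is 1.68 Å long (0.92). From the point at 99% of that stretch the energy has 16.1 kcal/mol yet to fall to the minimum at the product end of the path. The calculation gives a reaction energy of -63.3 kcal/mol between the minima at the two ends of the path, in electronic energy at B3LYP-D3(BJ)/def2-SVP in the gas phase. For steps of this kind the more reliable ωB97M-V/def2-TZVP puts the reaction energy about 8 kcal/mol lower than B3LYP-D3(BJ)/def2-SVP does, which would make it about -71 kcal/mol for this step.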